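`CC(C)(C)[C@@H:8]1[C:7](C)=[CH:4][S:1]1>>CC(C)(C)/[CH:8]=[C:7](\C)[CH:4]=[S:1]`

`CC(C)O[C@@H:8]1[C:7](C)=[CH:4][S:1]1>>CC(C)O/[CH:8]=[C:7](\C)[CH:4]=[S:1]`

One class holds both reactions shown: taken from left to right as drawn, either one is a four-electron ring opening of a 2H-thiete.

One thing differs between the two structures: the group on C8, tert-butyl in the tert-butyl member, isopropoxy in the isopropoxy member, with its oxygen as the atom bonded to C8. Left-hand side of each: a four-membered ring of S1, C4, C7 and C8, the double bond drawn between C4 and C7. Right-hand side of each: an open chain running C8, C7, C4, S1. The bond changes are the same in both members. S1-C8 breaks, and that opens the ring. S1-C4 rises to a double bond. C7-C8 rises to a double bond. C4-C7 drops to a single bond. On both sides the group sits directly on C8, an atom whose bonds change. On the right-hand side, C7 and C4 stand between C8 and S1.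

Both reaction energies are defined alike: the difference between the reactant and the product, each at its lowest located minimum, with the left-hand side subtracted; the reaction energies compared are electronic ones, for the gas phase; the structures of reactants and products were optimised once, at B3LYP-D3(BJ)/def2-SVP, and both levels use them; two reaction energies within 1.0 kcal/mol of each other are too close to call; otherwise the more negative one is named as the lower.

The tert-butyl member has a reaction energy of -4.2 kcal/mol at B3LYP-D3(BJ)/def2-SVP, the isopropoxy member one of -15.8 kcal/mol; the isopropoxy member's reaction energy is the lower of the two, by 11.6 kcal/mol.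

At ωB97M-V/def2-TZVP, 0.9 kcal/mol is computed as the reaction energy of the tert-butyl member, -9.6 kcal/mol as that of the isopropoxy member: the isopropoxy member is lower in reaction energy by 10.5 kcal/mol.

Run the isopropoxy member's reaction forwards and the tert-butyl member's backwards, on paper: the energy of that exchange is the isopropoxy member's reaction energy less the tert-butyl member's.

Between B3LYP-D3(BJ)/def2-SVP and ωB97M-V/def2-TZVP the shifts in reaction energy are +5.1 kcal/mol for the tert-butyl member, +6.2 kcal/mol for the isopropoxy member; the difference between the two changes by 1.1 kcal/mol, from -11.6 kcal/mol to -10.5 kcal/mol.

For this class the count runs over 120 pairs, which draw on 97 reactions: one reaction energy shifts by 6.0 kcal/mol and a pair's difference by 1.1 kcal/mol (median sizes); in eight pairs out of ten the difference changes by 1.8 kcal/mol at most; a lower member is named at B3LYP-D3(BJ)/def2-SVP in 87 pairs; at ωB97M-V/def2-TZVP that member stays lower in 77, gives way in none, and the call is too close in 10; this pair is one of the pairs counted for the class.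

In the case of one more pair from this class, take the difference as it stands at B3LYP-D3(BJ)/def2-SVP and use that value at ωB97M-V/def2-TZVP: eight pairs out of ten stay within 1.8 kcal/mol; of the 87 ranked pairs the ranking survives in 77; for a single reaction energy the median shift is 6.0 kcal/mol: at least twice a difference's 1.1 kcal/mol; whether either level is right in itself, these counts do not say.

Held against that rule, this pair's difference changes by 1.1 kcal/mol, within the rule's 1.8 kcal/mol; the isopropoxy member stays the lower member, at B3LYP-D3(BJ)/def2-SVP and at ωB97M-V/def2-TZVP.

How often such an estimate holds was counted on some computed cases of the class; for further cases it may hold less often.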